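Question: how does the open chain `C[C-:3]=[N+:5]=[C:8](N)[C:4](C)=[CH2:7]` close to the ring `C[C:3]1=[N:5][C:8](N)=[C:4](C)[CH2:7]1`, where on the path does the transition state lie, and how high is the barrier?

Start with what the drawn structures show. C3 carries a methyl group and a formal negative charge, and it is doubly bonded to N5, which carries the formal positive charge. N5 is in turn doubly bonded to C8. C8 bears an amino group and is joined by a single bond to C4. C4 bears a methyl group and is doubly bonded to C7, a terminal methylene carbon. The chain therefore runs C3, N5, C8, C4, C7, five atoms in a row, with C3 and C7 as its two ends.

In the product these two ends are joined, so a ring of five atoms closes. C7-C3 forms. Around the ring the drawn multiple bonds shift by one place. C7-C4 drops to a single bond. C8-C4 rises to a double bond. C8-N5 drops to a single bond. The double bond between C3 and N5 is drawn on both sides of the arrow, the formal charges are gone in the product, and the amino group and both methyl groups stay where they were. The reacting atoms at the transition state form the same ring of five.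

Three things are open. How far apart do C7 and C3 stand where the bond changes set in, and what has the energy reached there? Where in that stretch does the transition state lie, and how high is it? What is left to do for C7-C3 at the product end?

Two conventions are needed before any value. For the energies, the level is B3LYP-D3(BJ)/def2-SVP in the gas phase and the energies are given in electronic energy, unless something else is named; a barrier is counted from the minimum at the reactant end of the path. For the bonding, by bond order is meant the Wiberg bond order in the IAO basis, by charge the IAO charge.

Look at the gap between the two chain ends at the start of the stretch. The calculation gives that 2% into the stretch of the path in which the bonds change, the electronic energy at B3LYP-D3(BJ)/def2-SVP in the gas phase stands at 5.5 kcal/mol above the minimum at the reactant end of the path; C7-C3 is 2.83 Å long (bond order 0.13).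

Next comes the place of the saddle point. According to the calculation, the transition state lies at 32% of the stretch of the path in which the bonds change. Judged by how far the bond changes have come, the transition state is early. For its height the calculation gives an 8.2 kcal/mol barrier in electronic energy above the minimum at the reactant end of the path at B3LYP-D3(BJ)/def2-SVP in the gas phase. A single-point energy on the same geometries yields a 6.4 kcal/mol barrier in electronic energy above the minimum at the reactant end of the path at ωB97M-V/def2-TZVP//B3LYP-D3(BJ)/def2-SVP in the gas phase.

How far along does the new bond reach its midpoint? By the calculated bond orders, C7-C3 is half changed at 53% of the stretch of the path in which the bonds change. As for the shape of the profile, the path has a single stage.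

What remains is the product end, where the thing to look at is again the distance between C7 and C3, now as ring neighbours, and the energy that goes with it. There the calculation finds that 96% into the stretch of the path in which the bonds change, the electronic energy at B3LYP-D3(BJ)/def2-SVP in the gas phase stands at -31.1 kcal/mol above the minimum at the reactant end of the path; C7-C3 is 1.69 Å long (bond order 0.94).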